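Bonds to make and break, on the labels of `C[NH:5][C:8](N)(N)[CH2:7][OH:2]>>C[NH:5][CH2:7][C:8](N)(N)[OH:2]`: C7-N5 and C8-O2 have to be made, C7-O2 and C8-N5 have to be broken. Sorted by what happens to the bonds, this step stands with steps that start from one molecule, from two public data sets, recomputed at one level, in which likewise a carbon-nitrogen bond forms, a carbon-oxygen bond forms, a carbon-nitrogen bond breaks and a carbon-oxygen bond breaks. The sorting looks at the changing bonds and at which of them share an atom, at nothing beyond in the molecule; the members hold up to 9 non-hydrogen atoms.

Note to self, the drawing. The reactant is an open two-carbon chain with seven non-hydrogen atoms, neutral as drawn, with a ring nowhere in it. C8 is the busy end: it is joined to C7 and carries three nitrogens, namely two amino groups and N5, and it has no hydrogen of its own. N5 is an amine nitrogen bearing a methyl group and one hydrogen. C7 is a methylene carbon, and its other partner is O2, the oxygen of a hydroxyl group. Each reacting carbon therefore starts with one heteroatom of the reacting set: N5 on C8, O2 on C7. The product is also open-chain and neutral. What is new in it: C7 now bears N5, as a methylene carbon between the methylamino nitrogen and C8, and C8 bears O2 as a hydroxyl group beside its two amino groups. At the saddle point the reacting atoms form a ring of four atoms, C7, N5, C8 and O2, and the four changing bonds are its sides.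

In this class one molecule passes through the saddle point; level, geometries and harmonic frequencies: B3LYP-D3(BJ)/def2-SVP, gas phase; both barriers count from the minimum at the reactant end of the path. Zero-point energy is what a molecule's vibrations keep at absolute zero; a barrier takes in its change from starting point to saddle point. With zero-point energy the barrier of this step reads 73.9 kcal/mol, in electronic energy 78.5 kcal/mol: they differ by the correction, -4.6 kcal/mol. In the 104 steps counted for this class the median correction is -4.0 kcal/mol, four in five from -4.6 kcal/mol to -2.8 kcal/mol; this step's correction lies at the lower end of that range. Taking 4.0 kcal/mol off the electronic barrier of each of these steps gave the one with zero-point energy to within 1.2 kcal/mol in at least four cases in five: the margin to keep. Applied here the rule yields 74.5 kcal/mol, the calculation 73.9 kcal/mol; that leaves 0.6 kcal/mol, which is inside the margin.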